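How high is the barrier for `N[N:4]=[CH2:5].C[NH:6][CH2:9]C>>C/[N:6]=[CH:9]/C.N[NH:4][CH3:5]`, and what does its transition state look like?

At first sight the forecaster thought that H6 and H9 would both move in a single concerted step. Before we follow that thought, let us read the drawing slowly, because everything that comes hangs on which atom sits where. Partner A is `C[CH2:9][NH:6]C`, which bears N6, H6, H9 and C9, and partner B is `[CH2:5]=[N:4]N`, which bears N4 and C5. In partner A, N6 carries H6 and a methyl group and is bonded to C9. C9 carries H9 and a methyl group of its own. In partner B, C5 is a methylene end doubly bonded to N4, and N4 carries an amino group. Two bonds form, C5-H6 and N4-H9. Two bonds break, H6-N6 and H9-C9. C9-N6 rises to a double bond, and C5-N4 drops to a single bond. At the transition state the reacting atoms form a ring of six atoms, running N6, H6, C5, N4, H9, C9 and back to N6.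

Now back to the forecaster. It reasoned that H9 would leave C9 with hydride character, pushed by the lone pair on N6. H6 should leave N6 as a proton-like hydrogen and head for C5. The forecaster thought that the methyl group on C9 would help by stabilising the developing double bond. The forecaster argued that the amino group on N4 would make partner B a somewhat reluctant taker of hydrogen. Its lone pair would already be donating into the double bond between C5 and N4. That should raise the barrier. Stretching both hydrogens in the same step should raise it further. For the geometry it expected C5-H6 to be still fairly long and H9-C9 to be moderately stretched. The forecaster concluded that the transition state should lie near the middle of the path.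

You asked about the height, and energy comes next. Energies are given in electronic energy at ωB97M-V/def2-TZVP//B3LYP-D3(BJ)/def2-SVP in the gas phase, unless something else is named, and a barrier is counted from the separated molecules. The overall balance of the reaction is worth having in hand: the calculation has a reaction energy in electronic energy between the separate, relaxed molecules of the two sides at ωB97M-V/def2-TZVP//B3LYP-D3(BJ)/def2-SVP in the gas phase that comes to 1.2 kcal/mol. Then the climb to the saddle point. One estimate of the climb is a barrier of 42.8 kcal/mol in electronic energy above the separated molecules at B3LYP-D3(BJ)/def2-SVP in the gas phase. The second estimate of the climb is a barrier of 52.2 kcal/mol in electronic energy above the separated molecules at ωB97M-V/def2-TZVP//B3LYP-D3(BJ)/def2-SVP in the gas phase. The blind forecast of 36.0 kcal/mol for the barrier in electronic energy above the separated molecules at ωB97M-V/def2-TZVP//B3LYP-D3(BJ)/def2-SVP in the gas phase lies 16.2 kcal/mol under the calculated value.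

What does it cost the partners to get into the shape of the transition state? The electronic distortion energy of partner A at B3LYP-D3(BJ)/def2-SVP in the gas phase, 50.5 kcal/mol, is larger than that of partner B, 15.1 kcal/mol. And what do the two distorted molecules give back to each other? The answer is an electronic interaction energy of -22.9 kcal/mol between the two distorted partners at the transition state at B3LYP-D3(BJ)/def2-SVP in the gas phase.

Which way does charge run between them? Begin with the frontier orbitals. The pair to look at is the HOMO of partner A at -5.9 eV at B3LYP-D3(BJ)/def2-SVP and the LUMO of partner B at 0.2 eV at B3LYP-D3(BJ)/def2-SVP. The gap from the HOMO of partner B to the LUMO of partner A at B3LYP-D3(BJ)/def2-SVP, 7.8 eV, is larger than the gap from the HOMO of partner A to the LUMO of partner B at B3LYP-D3(BJ)/def2-SVP, 6.1 eV. For the charges and bond orders from here on, the bond orders are of Wiberg's kind, in the IAO basis and the charges are IAO charges, at B3LYP-D3(BJ)/def2-SVP. Partner A has given up 0.20 e of charge at the transition state, and partner B has taken up 0.20 e of charge at the transition state. At the carbon end of partner B the path begins with C5 with a charge of -0.20 e at the reactant end of the path and comes to C5 with a charge of -0.30 e at the transition state.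

Now the ring itself, one bond at a time. At C5 the optimised structure has a C5-H6 distance of 1.11 Å at the product end of the path, and on the saddle point a C5-H6 distance of 1.45 Å at the transition state. The forecast of 1.45 Å for C5-H6 is exactly the calculated value and counts as a hit. Over at C9 the path begins with an H9-C9 distance of 1.12 Å at the reactant end of the path and arrives at an H9-C9 distance of 1.44 Å at the transition state. The forecast of 1.36 Å for H9-C9 is 0.08 Å shorter than the calculated value and counts as a hit. The two bonds still to read sit at N4 and N6: N4-H9 at the transition state, 1.22 Å, and H6-N6, 1.23 Å, are about the same.

How far has each bond come on its way? The bond order of C5-H6 at the transition state, 0.39, is smaller than that of N4-H9, 0.56, and the bond order of H9-C9 at the transition state, 0.35, is smaller than that of H6-N6, 0.54. Put as progress, C5-H6 has covered 41% of the way to its product bond order at the transition state, and N4-H9 has covered 61% of the way to its product bond order. On the side of partner A, H6-N6 has covered 39% of the way to its product bond order, and H9-C9 has covered 62% of the way to its product bond order. The two carbon-nitrogen bonds stand at a C9-N6 bond order of 1.33 and a C5-N4 bond order of 1.29. The four forming and breaking bonds have made 51% of their change in bond order on average. The blind forecast that the transition state would be central holds: this is a central transition state.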